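Take the reaction as drawn, `CC(C)[CH:9]=[O+:2][BH3-:7]>>CC(C)[CH2:9][O:2][BH2:7]`, and begin with what sits on the reacting atoms. What does C9 carry? It has one hydrogen of its own and an isopropyl group, whose branching carbon stands right next to C9 and holds two methyl groups. Its remaining partner is O2, joined to it by a double bond. And O2? It is bonded to C9 and B7 and to nothing else, and it carries a formal positive charge. B7 carries the matching formal negative charge and three hydrogens, one of which is called H7 here. No group other than hydrogen stands on boron. So you are looking at `[BH3-][O+]=CC(C)C`, an aldehyde whose oxygen is bonded to boron. The other side is `BOCC(C)C`, drawn with no formal charges at all. The step drawn here, read from left to right, is a hydride shift from boron to carbon in the Lewis adduct of a borane and a carbonyl compound.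

Now compare the two sides atom by atom, as you can do with a pencil. Where does H7 end up? It ends up on C9. H7-C9 forms and B7-H7 breaks, which makes one new bond and one lost bond among the four named atoms. What happens between C9 and O2? C9-O2 drops to a single bond. B7-O2 is drawn as a single bond on both sides. What does each atom hold on the right? C9 now carries two hydrogens, the isopropyl group and O2, so the former aldehyde carbon has become a methylene carbon. B7 holds two hydrogens and O2. O2 is still bonded to the same two atoms, C9 and B7, and the formal positive charge it carried on the left is gone, as is the formal negative charge on B7. Everything else comes through as drawn: the isopropyl group, the hydrogen that C9 already had, and the two hydrogens that stay on B7.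

A bond's progress is the share made of its change in Wiberg bond order from end to end of the path; the energies, electronic, in the gas phase, at B3LYP-D3(BJ)/def2-SVP, count from the minimum at the reactant end of the path. The barrier comes to 15.5 kcal/mol, the reaction energy to -38.1 kcal/mol. The saddle point has H7-C9 at 2.10 Å (bond order 0.06) and B7-H7 at 1.24 Å (bond order 0.88). There the two forming and breaking bonds have come 6% of their way on the mean; in its class, 180 steps computed alike, the median is 11% and eight of ten lie between 4% and 14%: this step lies inside that span. These steps split at their median reaction energy, -37.6 kcal/mol: the more downhill half has its saddle points at a median of 12%, the other half at 9%: 3 points apart, the more downhill half the further along, but step by step the tie is weak (a correlation of -0.23 between reaction energy and progress; short of -0.50): in this class the two halves do not part clearly; this step is of the more downhill half. Its class beside two others computed alike, in the order of their median reaction energies; each gives that median and the median of how far the bonds have come at the saddle points: this step's class, 180 steps: -37.6 kcal/mol, 11%; a transfer of two hydrogens from formic acid to an imine, drawn as one step, 75 steps: -19.4 kcal/mol, 50%; a 1,3-shift of a silyl group from nitrogen to oxygen, 90 steps: +4.7 kcal/mol, 50%. A next step of this step's class has 7 points to allow for around the class's median: eight of ten or more of its steps keep within that.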